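How high is the barrier for this step? Begin with the drawing.

`C[C:1](c1cc(-c2ccc(F)cc2)cs1)=[O:6].[RuH2:4]<-1<-2(<-[P](C)(C)CC[NH:5]2CC[P]1(C)C)<-[C-]#[O+]>>C[C@H:1](c1cc(-c2ccc(F)cc2)cs1)[O-:6].[RuH+:4]<-1<-2(<-[P](C)(C)CC[NH:5]1CC[P]2(C)C)<-[C-]#[O+]`

What happens here is the shift of a hydride from a pincer complex of ruthenium to a carbonyl group, as far as the ion pair. At the start the two molecules lie together as one complex. The neural network potential OrbMol v2 gave the energies and coordinates. At the start Ru4 holds carbon monoxide and an amine pincer with two dimethylphosphino arms. Ru4 also holds the hydride H4 and a further, unnamed hydride, and N5 of the pincer carries H5. The partner is a ketone: C1 bears O6, a methyl group and an aromatic sulfur ring with a fluorophenyl group on it. As drawn, C1-H4 forms while Ru4-H4 breaks.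

The forecaster had the drawing, the kind of step, the method and a note on the starting form, but no number. The forecaster judged H4 a very strong donor, reasoning that each hydride on Ru4 weakened the other's bond and left Ru4-H4 long and reactive. It reasoned that the electron-rich phosphino arms and the amine pushed density onto the metal while the single carbon monoxide withdrew only modestly, which made H4 strongly hydridic. It expected H5 to hold the ketone in place and to stabilise the charge growing on O6 as H4 moved to C1, giving a fairly low saddle point. It judged that the electron-rich sulfur ring made C1 somewhat less electrophilic at a little cost, with the aryl group on that ring offering slight relief. It reasoned that separating charge in the gas phase was normally expensive, but that the alkoxide stayed tight on H5 with the cationic metal fragment nearby, and it expected the ion pair only slightly uphill. It judged the step mildly endothermic and placed the saddle point central to slightly early, or late only modestly.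

OrbMol v2 approximates ωB97M-V/def2-TZVPD, and a small network taught at this level on like steps corrected the electronic energies. The electronic energies contain no zero-point energy, while a hydrogen moves in this step. The measure is gas-phase electronic energy, from the starting minimum. The path crosses a saddle point 7.1 kcal/mol above the start. The barrier counts from a single arrangement and conformer of the partners, and a lower one is not ruled out. Counted from the start, the final form is 2.8 kcal/mol higher, leaving a barrier of 4.3 kcal/mol for the way back. The forecast of 9.0 kcal/mol for the barrier was 1.9 kcal/mol too high. On the end minus the start the forecaster named 4.0 kcal/mol, which is 1.2 kcal/mol too high.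

C1-H4 measures 1.63 Å at the top of the barrier, and Ru4-H4 is 1.76 Å at the top of the barrier. For C1-H4 at the transition state the guess came to 1.60 Å, 0.03 Å too short, and the guess for Ru4-H4 at the saddle point, 1.86 Å, ended up 0.10 Å too long. O6···H5 is 1.77 Å at the top of the barrier, and N5-H5 is 1.03 Å at the top of the barrier. At the top of the barrier O6-C1 measures 1.25 Å, and at the top of the barrier Ru4-N5 stands at 2.18 Å. At the top of the barrier the angle Ru4-H4-C1 comes to 149°, and at the top of the barrier the angle N5-H5-O6 comes to 162°. The step ends at an ion pair, in which O6 is held by H5 on N5. Though it is not drawn, at the end H4 is still held by Ru4 as well. No bond lengths are given for the start and the end, as too few were checked.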